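`[H]/[O+:3]=[C-:2]\[C:6](C)(N)[CH:4]=C=C`

Bonds to keep straight for this step: C2-C4 forms and C6-C4 breaks. That is the whole of the making and breaking; the rest is a change of bond order along the chain of labelled atoms.

Starting structure is `[H]/[O+:3]=[C-:2]\[C:6](C)(N)[CH:4]=C=C`. C2 carries the formal negative charge and is drawn with a double bond to O3, which carries the formal positive charge and a hydrogen. C2 is attached to C6, and C6 holds a methyl group, an amino group and C4. C4 is the inner end of the allenyl group. So the allenyl group moves over from C6 to the neighbouring carbon C2. In the product `C=C=[CH:4]/[C:2]([OH:3])=[C:6](\C)N` the formal charges are gone. C2-O3 drops to a single bond, leaving a plain hydroxyl group on C2. C2-C6 rises to a double bond. The allene unit itself is drawn the same on both sides.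

At the saddle point C2, C4 and C6 form a three-membered ring of reacting atoms, and C2-O3 is the changing bond that lies outside that ring.

Geometries: the saddle point and the minima on both sides were optimised at B3LYP-D3(BJ)/def2-SVP; every other level below is a single point on those structures.

Questions for later use. How high is the climb for the shift of the allenyl group? How does the number differ among these three levels?

Convention before any energies: unless something else is named, an energy here is an electronic energy at B3LYP-D3(BJ)/def2-SVP in the gas phase, and a barrier is counted from the minimum at the reactant end of the path.

For the geometry's own level the calculation finds a barrier of 23.2 kcal/mol in electronic energy above the minimum at the reactant end of the path at B3LYP-D3(BJ)/def2-SVP in the gas phase. The energy change across the step is a reaction energy of -48.7 kcal/mol in electronic energy between the minima at the two ends of the path at B3LYP-D3(BJ)/def2-SVP in the gas phase.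

Next, the same name with the dispersion term left off. Here I have a barrier of 22.6 kcal/mol in electronic energy above the minimum at the reactant end of the path at B3LYP/def2-SVP//B3LYP-D3(BJ)/def2-SVP in the gas phase. Against the geometry's own level, in electronic energy in the gas phase, the change from B3LYP-D3(BJ)/def2-SVP to B3LYP/def2-SVP//B3LYP-D3(BJ)/def2-SVP moves the barrier, counted from the minimum at the reactant end of the path, by 0.6 kcal/mol, which counts as about the same. The two ends of the path are separated by a reaction energy of -49.9 kcal/mol in electronic energy between the minima at the two ends of the path at B3LYP/def2-SVP//B3LYP-D3(BJ)/def2-SVP in the gas phase.

Then the third level, which differs in both parts of its name. The single points yield a barrier of 26.5 kcal/mol in electronic energy above the minimum at the reactant end of the path at ωB97M-V/def2-TZVP//B3LYP-D3(BJ)/def2-SVP in the gas phase. Alongside it stands a reaction energy of -43.9 kcal/mol in electronic energy between the minima at the two ends of the path at ωB97M-V/def2-TZVP//B3LYP-D3(BJ)/def2-SVP in the gas phase. As for the shift, in electronic energy in the gas phase, the change from B3LYP-D3(BJ)/def2-SVP to ωB97M-V/def2-TZVP//B3LYP-D3(BJ)/def2-SVP raises the barrier, counted from the minimum at the reactant end of the path, by 3.3 kcal/mol.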